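Start with what you can read off the drawing. Here is the first reaction of the pair: `Br/[CH:8]=[CH:7]/[CH:2]=[CH2:1].Clc1ccccc1[CH:4]=[O:6]>>Clc1ccccc1[C@H:4]1[CH2:1][CH:2]=[CH:7][C@@H:8](Br)[O:6]1`. The diene `[CH2:1]=[CH:2]/[CH:7]=[CH:8]/Br` has a bare methylene end at C1 and carries the bromine on C8, at its other end. The aldehyde `[O:6]=[CH:4]c1ccccc1Cl` has C4 doubly bonded to O6, and C4 carries the 2-chlorophenyl group. In the second member the diene stays and the aldehyde is `N#Cc1cccc([CH:4]=[O:6])c1`, with the 3-cyanophenyl group on C4.

Where does the change sit? Two bonds form, C1-C4 and C8-O6, and a ring of six atoms closes, so the group that varies stands directly on a reacting atom. The chlorine is on the ring carbon one ring bond away from the carbon bonded to C4, and the cyano group is two ring bonds away. In the new ring, C2-C7 rises to a double bond, while C1-C2, C7-C8 and C4-O6 drop to single bonds.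

What would you guess from these drawings alone? The forecaster reasoned that the aldehyde would act as the electron-poor partner, and it expected a more electron-poor carbonyl to have a lower barrier. It expected the meta cyano group to drain the ring and to make C4 more electrophilic. The ortho chlorine should withdraw as well, but it should feed some electron density back and activate the carbonyl less. The forecaster argued that the chlorine would also add a cost that the remote cyano group would escape. The forecaster concluded that the 3-cyanophenyl member would have the lower barrier, and it guessed a definite size for the gap.

For the energies, what follows is electronic energy at ωB97M-V/def2-TZVP on geometries from B3LYP-D3(BJ)/def2-SVP in the gas phase, with each barrier counted from the separated molecules, wherever nothing else is named. The blind forecast that the 3-cyanophenyl member would have the lower barrier does not hold: the barrier in electronic energy above the separated molecules at ωB97M-V/def2-TZVP//B3LYP-D3(BJ)/def2-SVP in the gas phase for the 3-cyanophenyl member, 23.5 kcal/mol, is higher than that for the 2-chlorophenyl member, 22.2 kcal/mol. On the size of the gap, the blind forecast of 2.0 kcal/mol for the gap by which the 3-cyanophenyl member would lie below the other, both barriers taken in electronic energy above the separated molecules at ωB97M-V/def2-TZVP//B3LYP-D3(BJ)/def2-SVP in the gas phase, came out 3.3 kcal/mol too large. Read from one member to the other, the barrier in electronic energy above the separated molecules at ωB97M-V/def2-TZVP//B3LYP-D3(BJ)/def2-SVP in the gas phase of the 3-cyanophenyl member lies 1.3 kcal/mol above that of the 2-chlorophenyl member.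

Now look inside the two transition states. Ask about C1-C4, the new bond at C4, and then about C8-O6, the new bond at the oxygen. Ask as well what charge sits on each of these four atoms. The bond orders are of Wiberg's kind, in the IAO basis and the charges are IAO charges, at B3LYP-D3(BJ)/def2-SVP. The two members are about the same in the C1-C4 distance, the C8-O6 distance, the charge on C1, the charge on C8, the charge on C4 and the charge on O6, all at the transition state.

And where does each transition state stand on the path? The transition state is central in both members.

Where does the step end? The reaction energy in electronic energy between the separate, relaxed molecules of the two sides at ωB97M-V/def2-TZVP//B3LYP-D3(BJ)/def2-SVP in the gas phase for the 2-chlorophenyl member, -27.5 kcal/mol, and that for the 3-cyanophenyl member, -27.8 kcal/mol, are about the same.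

Last, turn to the method that made the geometries. The barrier in electronic energy above the separated molecules at B3LYP-D3(BJ)/def2-SVP in the gas phase for the 2-chlorophenyl member, 17.8 kcal/mol, is lower than that for the 3-cyanophenyl member, 19.1 kcal/mol.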